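How high is the barrier in this amide? Begin with the drawing, and keep its labels in view as you read: `[O:4]=[C:2]([NH:3][c:1]1c(C(OC)=O)ccs1)[CH2:6]CSc1ccc(cc1)Br`. Your eye goes first to the moving part, C2-N3, and to the pair of partners at each end of it. On the carbon end you find O4, the carbonyl oxygen, and C6, a methylene group. From C6 a chain runs through a second methylene group and a sulfur atom to a benzene ring, and that ring carries bromine opposite the sulfur. On the nitrogen end you find H3 and C1. C1 belongs to a thiophene ring: it is bonded to the ring sulfur and to the ring carbon that bears a methyl ester. No bond forms or breaks: this is a rotation about the carbon-nitrogen bond in an N-aryl amide. The drawing leaves you several questions: which partner lies beside O4, what happens to the bond and its nitrogen on the way up, and what else moves? OrbMol v2 (a neural network potential) gave the energies and coordinates. Which partner lies beside O4, then? C1 and H3 trade places: C1 is on the side of O4 in the starting form, H3 in the final form. The dihedral angle O4-C2-N3-H3 reads 69° at the top of the barrier, against about 180° in the starting form and about 10° in the final form. At the top of the barrier the dihedral angle O4-C2-N3-C1 comes to -65°; it is about 0° in the starting form and about 175° in the final form. At the top of the barrier C1 and H3 straddle the carbonyl plane and lean toward O4. And the bond itself, does it change? In the starting form C2-N3 is 1.37 Å, at the top of the barrier 1.45 Å, in the final form 1.38 Å. Does the carbon end feel the motion? C2-O4 moves from 1.21 Å in the starting form to 1.20 Å at the top of the barrier and to 1.21 Å in the final form. C2-C6 goes from 1.51 Å through 1.50 Å at the top of the barrier to 1.51 Å. What of the nitrogen, does it stay planar? The angle sum at N3 reads about 345° at the top of the barrier, against 360° in the starting form and 358° in the final form. What else moves? A turn about C1-N3 comes with the motion, and C2-C6 turns as well on the way. OrbMol v2 imitates ωB97M-V/def2-TZVPD. Now return to your opening question and read the energies. Energies are gas-phase electronic energy, measured from the first minimum. The climb costs a barrier of 19.2 kcal/mol. A single initial conformer underlies the barrier. The step ends 8.1 kcal/mol above its start, and the final form faces a return barrier of 11.1 kcal/mol. Only one of the two ways over the top was computed.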